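`C[N:1]1[C:4](=[O:6])[C:3](=O)[C:5](Cl)=[C:8]1c1cccc(F)c1`

A methyl group sits on N1, and the neighbouring C4 carries the carbonyl oxygen O6. C3 carries a second carbonyl oxygen, C5 bears chlorine, and C8 bears a fluorinated phenyl ring and closes back onto N1. The drawn reactant is a five-membered ring with two adjacent carbonyl groups. The step as drawn is `C[N:1]1[C:4](=[O:6])[C:3](=O)[C:5](Cl)=[C:8]1c1cccc(F)c1>>C/[N:1]=[C:8](\c1cccc(F)c1)[C:5](Cl)=[C:3]=O.[C-:4]#[O+:6]`. The step drawn here, read from left to right, is a loss of carbon monoxide from a pyrrole-2,3-dione to an imidoylketene. N1-C4 and C4-C3 break, so C4 leaves with O6 as carbon monoxide. N1-C8 rises to a double bond, C3-C5 rises to a double bond, C4-O6 rises to a triple bond, and C5-C8 drops to a single bond.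

The forecaster judged C4-C3 a weak single bond between two electron-poor carbons, and it reasoned that this bond should stretch first. The N1-C4 bond would be stiffened as an amide linkage and would let go only once the ketene at C3 was developing. The forecaster pictured one smooth stage with C4-C3 leading. The forecaster argued that cutting both sigma bonds should cost real energy, and the barrier should reflect that cost. The forecaster inferred that the step should be uphill overall, and it expected the transition state near the middle of the path.

From here on, energies are given in electronic energy at B3LYP-D3(BJ)/def2-SVP in the gas phase, unless something else is named, and a barrier is counted from the minimum at the reactant end of the path. Likewise, by bond order is meant the Wiberg bond order in the IAO basis. The bonds to watch along the path are N1-C4 and C4-C3. 24% into the stretch of the path in which the bonds change, the electronic energy at B3LYP-D3(BJ)/def2-SVP in the gas phase stands at 30.4 kcal/mol above the minimum at the reactant end of the path; N1-C4 is 1.64 Å long (bond order 0.82), C4-C3 is 1.88 Å long (0.65).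

Where does the transition state lie? The transition state lies at 61% of the stretch of the path in which the bonds change. The blind forecast that the transition state would be central does not hold: the two breaking bonds have made 77% of their change in bond order at the transition state, on average: by that measure (under 40% early, over 60% late) it is late; where it lies on the way, in per cent of the stretch, is another measure.

How high is that saddle point? The climb comes out as a 47.3 kcal/mol barrier in electronic energy above the minimum at the reactant end of the path at ωB97M-V/def2-TZVP//B3LYP-D3(BJ)/def2-SVP in the gas phase. The path itself has a 50.4 kcal/mol barrier in electronic energy above the minimum at the reactant end of the path at B3LYP-D3(BJ)/def2-SVP in the gas phase. The blind forecast of 34.0 kcal/mol for the barrier in electronic energy above the minimum at the reactant end of the path at B3LYP-D3(BJ)/def2-SVP in the gas phase lies 16.4 kcal/mol under the calculated value.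

Do N1-C4 and C4-C3 change together or one after the other? N1-C4 is half changed at 37% of the stretch of the path in which the bonds change. C4-C3 is half changed at 43% of that stretch. The blind forecast that C4-C3 would change before N1-C4 along the path has the half-change points leaning against it: they put N1-C4 ahead, though not by enough on every measure for a firm call.

On the shape of the profile, the forecast that the path would run in one stage holds: the path runs in one stage.

Beyond the saddle point, C4 is the atom to look at. 75% into the stretch of the path in which the bonds change, the electronic energy at B3LYP-D3(BJ)/def2-SVP in the gas phase stands at 49.5 kcal/mol above the minimum at the reactant end of the path; N1-C4 is 2.31 Å long (bond order 0.18), C4-C3 is 2.49 Å long (0.11). At 75% of that stretch the path is not yet at its end: the energy there lies 6.8 kcal/mol above the minimum at the product end of the path. The calculation gives a reaction energy of 42.7 kcal/mol in electronic energy between the minima at the two ends of the path at B3LYP-D3(BJ)/def2-SVP in the gas phase. With the geometries unchanged, a better level, ωB97M-V/def2-TZVP, gives this step a reaction energy of +33.8 kcal/mol.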